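What barrier and what transition state belong to the step `C1CC1[C:7]([CH:8]=[C:6]=[O:1])=[O:2].CO[C:10]#[CH:5]>>CO[c:10]1[c:6](=[O:1])[cH:8][c:7](C2CC2)[o:2][cH:5]1`? The forecaster saw only the drawn structures, the bonds that change, the level and the medium; every calculated number stayed hidden from it. The step drawn here, read from left to right, is a [4+2] cycloaddition of an alpha-oxoketene with an alkyne to a 4H-pyran-4-one. Partner A is `[O:1]=[C:6]=[CH:8][C:7](=[O:2])C1CC1`, which bears O1, O2, C6, C7 and C8, and partner B is `[CH:5]#[C:10]OC`, which bears C5 and C10. In the drawing, O2 is the carbonyl oxygen on C7, and C7 also carries the cyclopropyl ring and C8. C8 is joined to the ketene carbon C6, which carries O1. In the alkyne, C10 carries the methoxy group and C5 carries the hydrogen. Partner A brings the chain from O2 through C7 and C8 to C6, and partner B brings C5 and C10. Two bonds form, O2-C5 and C6-C10. The drawn product holds a six-membered ring, with the methoxy group beside the ring carbonyl.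

The forecaster reasoned that C6 would be strongly electrophilic, and it thought the acyl substituent would enhance this. It expected the methoxy group to make the alkyne the donor partner. The forecaster reasoned that C6-C10 would lead because the carbon-carbon bond would form at that electrophilic centre. It expected O2-C5 to lag since the carbonyl oxygen should close on C5 only once charge had built up there. The forecaster reasoned that the in-plane ketene orbital would keep the electronic barrier down. It expected the entropy lost on joining two molecules to add to that barrier in free energy. The forecaster judged that one advanced bond and one trailing bond would put the transition state between early and late, and it called the position central.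

In the calculation, the path runs in one stage, through a saddle point with a single imaginary frequency of 435i cm-1. The optimised structure has a C6-C10 distance of 2.15 Å at the transition state. The forecast of 2.05 Å for C6-C10 is 0.10 Å shorter than the calculated value and counts as a hit. The carbon-oxygen contact shows an O2-C5 distance of 2.18 Å. On that distance, the forecast of 2.50 Å for O2-C5 is 0.32 Å longer than the calculated value. The ring closes on an O2-C5 distance of 1.36 Å at the product end of the path and a C6-C10 distance of 1.49 Å.

The bond orders are of Wiberg's kind, in the IAO basis and the charges are IAO charges, at B3LYP-D3(BJ)/def2-SVP. Those two contacts carry O2-C5 with a bond order of 0.20 at the transition state and C6-C10 with a bond order of 0.28. The bonds already present show C7-C8 with a bond order of 1.21, O2-C7 with a bond order of 1.58 and C8-C6 with a bond order of 1.45. How far have the forming bonds come? O2-C5 has covered 18% of the way to its product bond order, and C6-C10 has covered 28% of the way to its product bond order. The two forming bonds have made 23% of their change in bond order on average, with a synchronicity of 0.79 at the transition state. The blind forecast that the transition state would be central does not hold: the transition state is early. As for the motion across the saddle point, O2-C5 makes up 25% of the stretching of the two forming bonds in the imaginary mode, and C6-C10 makes up 75% of the stretching of the two forming bonds in the imaginary mode.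

Electron flow is the next question. Between the partners, partner B has given up 0.11 e of charge at the transition state, and partner A has taken up 0.11 e of charge at the transition state. On the frontier orbitals, the gap from the HOMO of partner B to the LUMO of partner A at B3LYP-D3(BJ)/def2-SVP, 5.0 eV, is smaller than the gap from the HOMO of partner A to the LUMO of partner B at B3LYP-D3(BJ)/def2-SVP, 8.4 eV.

Energies come last. Unless something else is named, an energy here is a free energy (low modes after Grimme, 1 M) at ωB97M-V/def2-TZVP on geometries from B3LYP-D3(BJ)/def2-SVP in the gas phase, and a barrier is counted from the separated molecules. On the cost of deforming the partners, the electronic distortion energy of partner A at B3LYP-D3(BJ)/def2-SVP in the gas phase, 15.1 kcal/mol, is larger than that of partner B, 12.4 kcal/mol. Against that cost stands an electronic interaction energy of -10.0 kcal/mol between the two distorted partners at the transition state at B3LYP-D3(BJ)/def2-SVP in the gas phase. Over the whole step the calculation reports a reaction energy in free energy (low modes after Grimme, 1 M) between the separate, relaxed molecules of the two sides at ωB97M-V/def2-TZVP//B3LYP-D3(BJ)/def2-SVP in the gas phase that comes to -40.5 kcal/mol. For the climb to the saddle point there is first a 17.4 kcal/mol barrier in electronic energy above the separated molecules at B3LYP-D3(BJ)/def2-SVP in the gas phase. The height asked for in the question is a 37.9 kcal/mol barrier in free energy (low modes after Grimme, 1 M) above the separated molecules at ωB97M-V/def2-TZVP//B3LYP-D3(BJ)/def2-SVP in the gas phase. The blind forecast of 23.0 kcal/mol for the barrier in free energy (low modes after Grimme, 1 M) above the separated molecules at ωB97M-V/def2-TZVP//B3LYP-D3(BJ)/def2-SVP in the gas phase lies 14.9 kcal/mol under the calculated value.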